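The methoxycarbonyl member is `O=[C:3]=[CH:6]F.COC(=O)[CH:5]=[O:2]>>COC(=O)[C@@H:5]1[C@@H:6](F)[C:3](=O)[O:2]1` and the methyl member is `O=[C:3]=[CH:6]F.C[CH:5]=[O:2]>>C[C@@H:5]1[C@@H:6](F)[C:3](=O)[O:2]1`.

The pair shown is made of two reactions of a single class: from left to right as drawn, a [2+2] cycloaddition of a ketene with a carbonyl compound to a beta-lactone each time.

Both members start from the same ketene, in which C3 carries the oxygen and C6 carries the fluorine and a hydrogen. The second molecule on the left-hand side of each is an aldehyde with the carbonyl carbon C5 and the carbonyl oxygen O2. The right-hand side of each is a single molecule with a four-membered ring. Two bonds form in both reactions: C6-C5 and C3-O2. The ring is thereby closed through C5, C6, C3 and O2. C6-C3 drops to a single bond from the double bond of the ketene, and C5-O2 drops to a single bond from the double bond of the aldehyde. The one group that is changed is the group on C5: a methoxycarbonyl group in the methoxycarbonyl member, a methyl group in the methyl member. On the left-hand side this group stands directly on the aldehyde carbon C5, an atom whose bonds change. On the right-hand side it stands on that same atom, now a ring carbon bonded to C6 and O2.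

Lower means further towards the negative; at 1.0 kcal/mol or less apart, two reaction energies are too close to call; a reaction energy is, for both members, the difference between the separate, relaxed molecules of the two sides, left-hand side subtracted from right-hand side; the four numbers rest on the structures optimised at B3LYP-D3(BJ)/def2-SVP, on which the harmonic frequencies are computed at the same level; the four reaction energies are computed at B3LYP-D3(BJ)/def2-SVP for the gas phase; in the free energies the temperature is 298.15 K and each molecule is an ideal gas at 1 atm; both reactions join two molecules into one; the entropy lost with the free motion of two molecules enters only the free energy, with a plus sign.

The methoxycarbonyl member has a reaction energy of -46.6 kcal/mol in electronic energy, the methyl member one of -44.1 kcal/mol; the difference comes to 2.5 kcal/mol, and the lower value belongs to the methoxycarbonyl member.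

The reaction energies in free energy are -29.3 kcal/mol (the methoxycarbonyl member) and -26.1 kcal/mol (the methyl member): the methoxycarbonyl member is lower in reaction energy by 3.2 kcal/mol.

On paper, the methyl member's reaction forwards and the methoxycarbonyl member's backwards add up to an exchange, whose energy is the methyl member's reaction energy less the methoxycarbonyl member's.

The methoxycarbonyl member's reaction energy shifts by +17.3 kcal/mol between electronic energy and free energy; the methyl member's shifts by +18.0 kcal/mol; the difference between the two changes by 0.7 kcal/mol, from +2.5 kcal/mol to +3.2 kcal/mol.

For 461 pairs from 357 reactions of the class, 0.3 kcal/mol is the median size of a difference's change, 18.1 kcal/mol that of a reaction energy's shift; in eight pairs out of ten the change is 0.7 kcal/mol or less; 393 pairs can be ranked in electronic energy, and in free energy the ranking is unchanged in 378, reversed in none and lost, as too close, in 15; that count includes this pair.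

For a pair of the class that was not counted, take the difference in free energy to be its value in electronic energy: within 0.7 kcal/mol of that value eight times out of ten; in 378 of the 393 ranked pairs the lower member stays the same; single reaction energies are shifted at least twice as much, 18.1 kcal/mol against 0.3 kcal/mol in the median; the counts compare one setting with the other and give no verdict on the harmonic treatment.

This pair: a change of 0.7 kcal/mol in the difference, within the 0.7 kcal/mol that covers eight pairs in ten; and the methoxycarbonyl member keeps the lower reaction energy from electronic energy to free energy.

How often such an estimate holds was counted on some computed cases of the class; for further cases it may hold less often.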